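`CO[C@H:1]1[CH:6]=[C:4](c2ccncc2)[C:7]1=O`

At the reactant end of the path stands a four-membered ring of carbon atoms. The ring atoms in order are C1, C6, C4 and C7. C1 carries the methoxy group and a hydrogen, and it is a stereocentre. C6 carries a hydrogen and is double-bonded to C4. C4 carries a pyridine ring, attached through the ring carbon opposite the nitrogen, and it is singly bonded to C7. C7 is the carbonyl carbon, and it is singly bonded to C1 as well. So C1 has C6 and C7 as its ring neighbours, and C4 has the same two.

The reaction as drawn is `CO[C@H:1]1[CH:6]=[C:4](c2ccncc2)[C:7]1=O>>CO/[CH:1]=[CH:6]\[C:4](c1ccncc1)=[C:7]=O`. On the right the ring is gone. An open chain runs from the methoxy group through C1, C6 and C4 to C7, and C7 ends in its oxygen. One bond breaks, C7-C1. As drawn, C4-C6 drops to a single bond, C6-C1 rises to a double bond and C7-C4 rises to a double bond. C7 then carries two double bonds, one to C4 and one to its oxygen. The methoxy group stays on C1 and the pyridine ring stays on C4. The hydrogens on C1 and C6 stay in place, so no hydrogen moves. The stereocentre is gone in the chain, where C1 is a double-bond carbon.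

The step drawn here, read from left to right, is an electrocyclic ring opening of a cyclobutenone to a vinylketene.

What the drawings leave open is how high the path climbs and where along it the ring bond goes. Energies are given in electronic energy at B3LYP-D3(BJ)/def2-SVP in the gas phase and a barrier is counted from the minimum at the reactant end of the path, unless something else is named. Bond orders are Wiberg bond orders in the IAO basis. The bond to look at on the way is C7-C1, the one ring bond that breaks. At 25% of the stretch of the path in which the bonds change, the electronic energy at B3LYP-D3(BJ)/def2-SVP in the gas phase is 23.4 kcal/mol above the minimum at the reactant end of the path, with C7-C1 at 1.89 Å (bond order 0.68).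

Where does the transition state lie? The transition state is reached at 47% of the stretch of the path in which the bonds change.

How high does the path reach there? The calculation puts the climb at a barrier of 31.3 kcal/mol in electronic energy above the minimum at the reactant end of the path at B3LYP-D3(BJ)/def2-SVP in the gas phase. Beside it stands a barrier of 36.0 kcal/mol in electronic energy above the minimum at the reactant end of the path at ωB97M-V/def2-TZVP//B3LYP-D3(BJ)/def2-SVP in the gas phase.

How far has C7-C1 come at the transition state? At the transition state the breaking bond stands at 55% of its change in bond order; under 40% counts as early and over 60% as late, so it is central; the per cent of the stretch measures something else, the place on the way.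

At what place on the stretch does C7-C1 pass the middle of its change? C7-C1 reaches half of its change at 44% of the stretch of the path in which the bonds change. Along the path the bonds change in one stage.

Then C7-C1 once more, on the way down from the saddle point. At 72% of the stretch of the path in which the bonds change, the electronic energy at B3LYP-D3(BJ)/def2-SVP in the gas phase is 22.4 kcal/mol above the minimum at the reactant end of the path, with C7-C1 at 2.33 Å (bond order 0.16). From the point at 72% of that stretch the energy has 26.0 kcal/mol yet to fall to the minimum at the product end of the path. The step has a reaction energy that comes to -3.6 kcal/mol in electronic energy between the minima at the two ends of the path at B3LYP-D3(BJ)/def2-SVP in the gas phase.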